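For the step `C/[C:1]([CH3:5])=[CH:3]/[CH:7]=[N:4]/c1ccc(C(F)(F)F)cc1>>C[C:1](=[CH2:5])/[CH:3]=[CH:7]\[NH:4]c1ccc(C(F)(F)F)cc1`, how high is the barrier, where does the transition state lie, and how do the two bonds to H5 change along the path?

The answer starts from the drawn reactant. C1 carries two methyl groups, and one of them is C5, the carbon that holds H5. C1 is double-bonded to C3, C3 is joined by a single bond to C7, and C7 is double-bonded to N4. C3 and C7 each bear one hydrogen, and N4 bears an aryl ring with a trifluoromethyl group para to the nitrogen. In the drawn product the former H5 is bonded to N4, and the aryl ring stays on that atom. So H5-N4 forms and H5-C5 breaks. C5-C1 rises to a double bond, C3-C7 rises to a double bond, C1-C3 drops to a single bond and C7-N4 drops to a single bond.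

The step drawn here, read from left to right, is a [1,5] sigmatropic shift of hydrogen from a methyl group, cis to the imine carbon and facing the lone pair of nitrogen, to the nitrogen of a 1-azadiene, giving a dienamine.

Charges are IAO charges and bond orders are Wiberg bond orders in the IAO basis.

From these structures the forecaster reasoned that the electrons would move in a closed loop through C5, C1, C3, C7 and N4. The forecaster expected no ionic or radical detour. The path should run as a single smooth stage through one transition state. The forecaster thought that H5-C5 and H5-N4 would advance in step because both ends lay in the same ring of overlapping orbitals. It expected neither bond to lead. The transition state should stand near the middle of the path, with the hydrogen roughly shared. The forecaster reasoned that the barrier would come from H5 having to bridge two atoms at a distance while the chain flattened.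

The level is B3LYP-D3(BJ)/def2-SVP in the gas phase and the energies are given in electronic energy, unless something else is named; a barrier is counted from the minimum at the reactant end of the path.

Where does the transition state lie? The transition state comes at 44% of the stretch of the path in which the bonds change. The blind forecast that the transition state would be central holds: judged by how far the bond changes have come at the transition state, 51% on average (under 40% early, over 60% late), the transition state is central; the per cent of the stretch says where it lies on the way, which is another measure.

How high is that transition state? The calculation gives a barrier in electronic energy above the minimum at the reactant end of the path at ωB97M-V/def2-TZVP//B3LYP-D3(BJ)/def2-SVP in the gas phase that comes to 28.9 kcal/mol. The path itself has a barrier in electronic energy above the minimum at the reactant end of the path at B3LYP-D3(BJ)/def2-SVP in the gas phase that comes to 25.0 kcal/mol. The blind forecast of 34.0 kcal/mol for the barrier in electronic energy above the minimum at the reactant end of the path at B3LYP-D3(BJ)/def2-SVP in the gas phase came out 9.0 kcal/mol too high.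

The bonds to watch are H5-N4 and H5-C5: at 47% of the stretch of the path in which the bonds change the electronic energy at B3LYP-D3(BJ)/def2-SVP in the gas phase is 24.6 kcal/mol above the minimum at the reactant end of the path, with H5-N4 at 1.28 Å (bond order 0.50), H5-C5 at 1.45 Å (0.38).

How do H5-C5 and H5-N4 compare along the stretch? H5-C5 reaches half of its change at 43% of the stretch of the path in which the bonds change, and H5-N4 reaches half of its change at 44% of that stretch. H5-C5 and H5-N4 are about equally far along at the transition state. The blind forecast that the two bonds would change together along the path is left without a verdict here.

H5-N4 and H5-C5 are again the bonds to read: at 96% of the stretch of the path in which the bonds change the electronic energy at B3LYP-D3(BJ)/def2-SVP in the gas phase is 8.7 kcal/mol above the minimum at the reactant end of the path, with H5-N4 at 1.02 Å (bond order 0.82), H5-C5 at 1.93 Å (0.06).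

At 96% of that stretch the path is not yet at its end: the energy there lies 7.5 kcal/mol above the minimum at the product end of the path. The step has a reaction energy in electronic energy between the minima at the two ends of the path at B3LYP-D3(BJ)/def2-SVP in the gas phase that comes to 1.2 kcal/mol.

The blind forecast that the path would run in one stage holds: along the path the bonds change in one stage.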